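Bonds to make and break, read off by label from `NC[C:6](=O)[CH2:7][CH3:9]>>NC[CH:6]=O.[CH2:9]=[CH2:7]`: C6-H9 to make, C9-H9 and C7-C6 to break. Sorted by what happens to the bonds, this step stands with steps that start from one molecule, from two public data sets, recomputed at one level, in which likewise a carbon-hydrogen bond forms, a carbon-carbon bond breaks, a carbon-hydrogen bond breaks and a carbon-carbon single bond becomes a double bond. Membership goes by the changing bonds and by which of them share an atom, not by what else the molecule bears; the largest member has 10 non-hydrogen atoms.

The reactant, `[CH3:9][CH2:7][C:6](=O)CN`, is an open-chain ketone. Its carbonyl carbon C6 bears the oxygen, a methylene carrying a primary amine, and an ethyl group. That ethyl group consists of C7, the methylene bonded to C6, and C9, the methyl carbon at the end of the chain. C9 bears H9 and two further hydrogens; C7 bears two hydrogens. The amine nitrogen lies outside the reacting atoms, bonded to the methylene on the other side of C6.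

In this step C9-H9 breaks, C7-C6 breaks, and H9 takes up the new C6-H9 bond. C7-C9 rises to a double bond. At the saddle point C6, C7, C9 and H9 form a ring of four atoms. One molecule gives two. One product, `NC[CH:6]=O`, is an aldehyde: C6 now bears the former H9, its oxygen and the amine-bearing methylene. The other, `[CH2:9]=[CH2:7]`, is ethene, with C7 and C9 joined by the new double bond and two hydrogens on each.

The two barriers are taken from the minimum at the reactant end of the path; one level serves throughout, B3LYP-D3(BJ)/def2-SVP, for geometries and harmonic frequencies too; free energies are for an ideal gas at 1 atm, 298.15 K; in this class one molecule passes through the saddle point. A free energy of activation holds more than the electronic barrier: the changes in zero-point energy and thermal enthalpy, and the entropy change times minus the temperature. This step's barrier is 79.4 kcal/mol in electronic energy and 78.3 kcal/mol in free energy: a correction of -1.1 kcal/mol. Counted over 270 of the class's steps, the correction has a median of -3.1 kcal/mol; the middle four fifths reach from -6.1 kcal/mol to -2.0 kcal/mol; the step told here lies over that range. On a further step of the class take 3.1 kcal/mol off the electronic barrier and keep a margin of 3.0 kcal/mol: that held in at least four of five counted steps. Tried on this step: 79.4 kcal/mol with 3.1 kcal/mol taken off comes to 76.3 kcal/mol; the calculation gives 78.3 kcal/mol: 2.0 kcal/mol off, inside the margin; the margin is the greater distance from the median to an end of the range, so a step past the end nearer the median may still fall inside it.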